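`[H]/[N:8]=[C:5](/N)C[C:6](=O)[O:4]C`

Four atoms make up the ring in which the bonds change at the saddle point: C5, C6, O4 and N8. The starting material is `[H]/N=C(/N)CC(=O)OC`, an open chain with a methyl ester at one end and an amidine carbon at the other, the two separated by a methylene group. In the labelled drawing, `[H]/[N:8]=[C:5](/N)C[C:6](=O)[O:4]C`, C6 is the ester carbonyl carbon, O4 the oxygen that carries the methyl group, C5 the amidine carbon and N8 the nitrogen double-bonded to it.

The product is `C[O:4][NH:8][C:5]1(N)C[C:6]1=O`. Reading one drawing against the other gives the list of changes. C6-O4 breaks, so the methoxy group leaves the carbonyl carbon. O4-N8 forms, which puts that methoxy group on nitrogen. C6-C5 forms, and with the methylene carbon already joined to both atoms, a three-membered ring closes in the product, with the ketone on C6 and the amino group on C5. C5-N8 drops to a single bond. All of this happens in the same step.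

The saddle point and the minima on both sides of it were optimised at B3LYP-D3(BJ)/def2-SVP in the gas phase; the other levels are single points on those geometries. How high is the climb for such a swap of partners? How much does the answer move when the functional and basis set change? What does the dispersion term do to it?

On conventions, what follows is electronic energy at B3LYP-D3(BJ)/def2-SVP in the gas phase wherever nothing else is named, with each barrier counted from the minimum at the reactant end of the path. For the height of the step, the calculation gives a clear set of values: on the geometries optimised at B3LYP-D3(BJ)/def2-SVP, the saddle point's and those of the minima on both sides, the barrier in electronic energy above the minimum at the reactant end of the path in the gas phase comes to 125.9 kcal/mol at B3LYP/def2-SVP, 134.7 kcal/mol at M06-2X/def2-TZVP and 124.9 kcal/mol at B3LYP-D3(BJ)/def2-SVP.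

What about the energy of the product against the starting material? With the plain functional the calculation gives a reaction energy of 95.0 kcal/mol in electronic energy between the minima at the two ends of the path at B3LYP/def2-SVP//B3LYP-D3(BJ)/def2-SVP in the gas phase. At the geometry's own level it gives a reaction energy of 94.7 kcal/mol in electronic energy between the minima at the two ends of the path at B3LYP-D3(BJ)/def2-SVP in the gas phase. The third level gives a reaction energy of 94.3 kcal/mol in electronic energy between the minima at the two ends of the path at M06-2X/def2-TZVP//B3LYP-D3(BJ)/def2-SVP in the gas phase.

Now the shifts in the barrier. According to the calculation, at B3LYP-D3(BJ)/def2-SVP, in electronic energy, the D3(BJ) dispersion term moves the barrier, counted from the minimum at the reactant end of the path, by 1.0 kcal/mol, which counts as about the same. As for the other functional with its own basis set, going from B3LYP-D3(BJ)/def2-SVP to M06-2X/def2-TZVP//B3LYP-D3(BJ)/def2-SVP, in electronic energy in the gas phase, raises the barrier, counted from the minimum at the reactant end of the path, by 9.8 kcal/mol.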